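`CC[C@@:3]1(c2ccccc2Cl)[CH2:9][C:6](=O)[O:4]1>>CC[C:3](c1ccccc1Cl)=[CH2:9].O=[C:6]=[O:4]`

`CC[C@@:3]1(C2CC2)[CH2:9][C:6](=O)[O:4]1>>CC[C:3](C1CC1)=[CH2:9].O=[C:6]=[O:4]`

As drawn, from left to right, either reaction is a loss of carbon dioxide from a beta-lactone ([2+2] cycloreversion to an alkene).

One group separates the two structures: C3 bears a 2-chlorophenyl group in the 2-chlorophenyl member and a cyclopropyl group in the cyclopropyl member. The 2-chlorophenyl group is a benzene ring with a chlorine on the position adjacent to the point of attachment, and the cyclopropyl group is a three-membered carbon ring. Each reactant is a beta-lactone, a four-membered ring that contains the ester group. The ring runs through C3, C9, C6 and O4: C3 is joined to O4, C6 is the carbonyl carbon and C9 is a methylene carbon. C3 also carries an ethyl group in both members. The changed group therefore sits directly on a reacting atom, one that gives up its bond to the ring oxygen. In both reactions, C9-C6 and C3-O4 break, and no bond forms between atoms that were unconnected. C9-C3 rises to a double bond, and O4-C6 rises to a double bond. C6 departs with its two oxygens as carbon dioxide. The other product is an alkene: C3 keeps the ethyl group and the changed group, and C9 is its terminal methylene end.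

The level and the medium stay the same throughout: B3LYP-D3(BJ)/def2-SVP, in the gas phase; each structure is optimised at B3LYP-D3(BJ)/def2-SVP, and the harmonic frequencies are computed on it at the same level; gaps of 1.0 kcal/mol or less are left uncalled; a barrier means, for both members, the height above the reactant at its lowest located minimum; 298.15 K and 1 atm, ideal gas, are the conditions of the free energies.

The barriers in electronic energy are 35.8 kcal/mol for the 2-chlorophenyl member and 31.4 kcal/mol for the cyclopropyl member: the two lie 4.4 kcal/mol apart, and the cyclopropyl member has the lower barrier.

In free energy one finds a barrier of 32.6 kcal/mol for the 2-chlorophenyl member and of 28.1 kcal/mol for the cyclopropyl member; the gap is 4.5 kcal/mol, and the lower barrier is the cyclopropyl member's.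

Between electronic energy and free energy the two barriers move by -3.2 kcal/mol (the 2-chlorophenyl member) and -3.3 kcal/mol (the cyclopropyl member); the gap between the two, counted as the cyclopropyl member's barrier less the 2-chlorophenyl member's, changes from -4.4 kcal/mol to -4.5 kcal/mol, by 0.1 kcal/mol.

Across 196 counted pairs of 106 reactions in this class, the sizes of the moves have these medians: 3.1 kcal/mol for a barrier, 0.3 kcal/mol for a gap; for eight of ten gaps the move is 0.7 kcal/mol or less; where the gap is called in electronic energy, in 151 pairs, the order holds in free energy in 142, turns in none and is too close to call in 9; the count takes in this pair too.

Where a further pair of the class comes in, the gap in electronic energy stands for the gap in free energy, give or take 0.7 kcal/mol in eight cases of ten; the barriers themselves move at least twice as far: 3.1 kcal/mol in the median against 0.3 kcal/mol; the 0.7 kcal/mol comes from the spread of the gaps' moves and says nothing of the error of the harmonic treatment.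

For this pair the gap's move is 0.1 kcal/mol: within the 0.7 kcal/mol that covers eight cases of ten; the pair's order holds: the cyclopropyl member has the lower barrier in electronic energy and in free energy.

How often such an estimate holds was counted on some computed cases of the class; for further cases it may hold less often.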